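`N#Cc1ccc([B:6](c2ccc(C#N)cc2)[CH2:5][C:7]#[N:1])cc1`

What happens to this boron compound when it reacts, and how high is the barrier?

Start with what the drawing gives you, because all of it can be read without a computer. B6 carries three groups: two aryl rings, each with a cyano group in the para position, and the methylene carbon C5. C5 is joined to C7, and C7 is the carbon of another cyano group, with a triple bond to N1. N1 has no bond to boron in the reactant. Written out with labels, the step is `N#Cc1ccc([B:6](c2ccc(C#N)cc2)[CH2:5][C:7]#[N:1])cc1>>N#Cc1ccc([B:6](c2ccc(C#N)cc2)[N:1]=[C:7]=[CH2:5])cc1`.

The step drawn here, read from left to right, is a 1,3 shift of boron from carbon to nitrogen in alpha-boryl nitriles.

Comparing the two sides, B6-N1 forms and B6-C5 breaks, while C5-C7 rises to a double bond and C7-N1 drops to a double bond.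

Before any numbers, consider what a forecaster expected from the structures alone. The forecaster reasoned that the two para cyano groups would make the boron strongly acidic. It reasoned that N1 would become nucleophilic as B6-C5 stretched, so the forecaster expected B6-N1 to change before B6-C5. The forecaster expected a central transition state, and it reasoned that the product would not lie low enough to pull the saddle early. The forecaster argued that neither a carbanion nor a free nitrile complex would be a minimum, so it expected a path in one stage. The forecaster reasoned that the cyclic shift would carry a cost, and it thought the acidic boron and the polarizable cyano group would offset that cost.

Now walk along the path with me. Unless something else is named, an energy here is an electronic energy at B3LYP-D3(BJ)/def2-SVP in the gas phase and a barrier is counted from the minimum at the reactant end of the path. Bond orders are Wiberg bond orders in the IAO basis.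

Take the two bonds at B6. Once 25% of the stretch of the path in which the bonds change lies behind, the electronic energy at B3LYP-D3(BJ)/def2-SVP in the gas phase has come to 18.1 kcal/mol above the minimum at the reactant end of the path; B6-N1 measures 2.23 Å (bond order 0.22), B6-C5 measures 1.65 Å (0.82).

Where does the transition state lie? 50% of the stretch of the path in which the bonds change lies before the transition state. The blind forecast that the transition state would be central holds: judged by how far the bond changes have come at the transition state, 54% on average (under 40% early, over 60% late), the transition state is central; the per cent of the stretch says where it lies on the way, which is another measure.

How high is the top of the climb? The calculation gives a barrier of 24.7 kcal/mol above the minimum at the reactant end of the path, in electronic energy at ωB97M-V/def2-TZVP//B3LYP-D3(BJ)/def2-SVP in the gas phase. The path's own figure is a barrier of 26.0 kcal/mol above the minimum at the reactant end of the path, in electronic energy at B3LYP-D3(BJ)/def2-SVP in the gas phase. The blind forecast of 24.0 kcal/mol for the barrier in electronic energy above the minimum at the reactant end of the path at B3LYP-D3(BJ)/def2-SVP in the gas phase proved 2.0 kcal/mol too low, which counts as a hit.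

Do B6-N1 and B6-C5 change together or one after the other? B6-N1 is half changed at 51% of the stretch of the path in which the bonds change, and B6-C5 is half changed at 46% of that stretch. The blind forecast that B6-N1 would change before B6-C5 along the path stays open: the calculation does not settle it.

On the shape of the path, the forecast that the path would run in one stage holds: along the path the bonds change in one stage.

Look again at B6-N1 and B6-C5. Once 99% of the stretch of the path in which the bonds change lies behind, the electronic energy at B3LYP-D3(BJ)/def2-SVP in the gas phase has come to 10.2 kcal/mol above the minimum at the reactant end of the path; B6-N1 measures 1.47 Å (bond order 1.00), B6-C5 measures 3.11 Å (0.03).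

From the point at 99% of that stretch the energy has 19.3 kcal/mol yet to fall to the minimum at the product end of the path. The computed step has a -9.1 kcal/mol reaction energy between the minima at the two ends of the path, in electronic energy at B3LYP-D3(BJ)/def2-SVP in the gas phase.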